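In `C[C:5](C)=[CH2:3].N#C[CH:1](N)[NH2:8]>>[H]/[N:8]=[C:1](/N)C#N.C[CH:5](C)[CH3:3]`, two methyl groups sit on C5 of the alkene, and a cyano group and two amino groups sit on C1 of the partner. In this step, as in every member of its class, two carbon-hydrogen bonds form, a carbon-hydrogen bond breaks, a hydrogen-nitrogen bond breaks, a carbon-nitrogen single bond becomes a double bond and a carbon-carbon double bond becomes a single bond; the members are steps that start from two molecules, all from a public data set and recomputed here. The sorting looks at the changing bonds and at which of them share an atom, at nothing beyond in the molecules; the members hold up to 10 non-hydrogen atoms. The alkene is isobutene, with C3 as the methylene end of its double bond and no hydrogen on C5. The partner is a nitrile: its C1 carries one hydrogen, H1, and N8, the nitrogen of one amino group, carries H8 and one further hydrogen. The two hydrogens that react stand on neighbouring atoms of the nitrile, and the two carbons that receive them are neighbours in the alkene. H1-C1 breaks and C5-H1 forms on the carbon with the methyl groups. H8-N8 breaks and C3-H8 forms at the methylene end. C1-N8 rises to a double bond, and C5-C3 drops to a single bond. At the saddle point C1, H1, C5, C3, H8 and N8 form a ring of six reacting atoms. The new bonds give isobutane, in which C3 is a methyl group and C5 bears one hydrogen, and an amidine, in which C1 is double-bonded to N8, which bears one hydrogen. In this class two molecules meet at the saddle point; level, geometries and harmonic frequencies: B3LYP-D3(BJ)/def2-SVP, gas phase; both barriers count from the separated molecules. At absolute zero the vibrations still hold energy, the zero-point energy; its change up to the saddle point corrects the electronic barrier. This step's barrier is 29.9 kcal/mol in electronic energy and 26.8 kcal/mol with zero-point energy: a correction of -3.1 kcal/mol. 51 of this class's steps give a median correction of -3.2 kcal/mol; their middle four fifths span -3.7 kcal/mol to -2.8 kcal/mol; the step told here lies inside that range. With only the electronic barrier of a further step in hand: take off 3.2 kcal/mol, keep 0.5 kcal/mol as margin; at least four of five counted steps lay inside. The rule's answer for this step is 26.7 kcal/mol, the calculated barrier 26.8 kcal/mol; they part by 0.1 kcal/mol: inside the margin. B3LYP-D3(BJ)/def2-SVP puts this step's electronic barrier too low: on the same geometries ωB97M-V/def2-TZVP gives 43.1 kcal/mol.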